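Question: in `C[C:3]([CH3:6])=[CH:1][CH-:8][N+:10]#[C:7]c1cccnc1>>C[C:3](=[CH2:6])/[CH:1]=[CH:8]\[N:10]=[CH:7]\c1cccnc1`, which bonds change, what does the transition state look like, and how high is the barrier?

Answer: C3 carries two methyl groups and is double-bonded to C1. C6 is the carbon of one of these methyl groups, and H6 sits on it. C1 is bonded to C8, the carbon with the formal negative charge, and C8 is bonded to N10, the atom with the formal positive charge. N10 is triple-bonded to C7, a carbon that bears the pyridine ring and no hydrogen.

The step drawn here, read from left to right, is a [1,6] shift of hydrogen from a methyl group, cis to the dipole on the far carbon of the vinyl group, to the nitrile carbon of a C-vinyl nitrile ylide, giving a 2-azatriene.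

As drawn, H6-C7 forms and H6-C6 breaks. In the product, C6 is a methylene end: C6-C3 rises to a double bond, C3-C1 drops to a single bond, C1-C8 rises to a double bond and N10-C7 drops to a double bond. The drawing shows C8-N10 as single on both sides, and neither formal charge remains.

Three questions stay open. How far has H6 travelled at the transition state? What does the chain from C6 to N10 look like there? Does the moving hydrogen change its charge?

In what comes next, bond orders are Wiberg bond orders in the IAO basis and charges are IAO charges, at B3LYP-D3(BJ)/def2-SVP. The calculation places H6 between its two carbons with 1.44 Å for H6-C7 and 1.30 Å for H6-C6 at the transition state. For comparison, the two ends of the path have an H6-C6 distance of 1.11 Å at the reactant end of the path and an H6-C7 distance of 1.10 Å at the product end of the path. In terms of bond order, the saddle point has H6-C6 with a bond order of 0.54 at the transition state and H6-C7 with a bond order of 0.39. H6-C6 stands at 43% of its change in bond order, and H6-C7 stands at 42% of its change in bond order. H6-C6 and H6-C7 are about equally far along at the transition state. This is a central transition state, with a synchronicity of 0.99 at the transition state. Along the path the bonds change in one stage.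

Along the chain from C6, the computed structure has C6-C3 with a bond order of 1.24 at the transition state and C3-C1 with a bond order of 1.53. Next along the chain stand C1-C8 with a bond order of 1.30 and C8-N10 with a bond order of 1.44.

Now the charge on the moving atom and its two carbons. The calculation assigns a charge of 0.13 e on H6 at the reactant end of the path and a charge of 0.13 e on H6 at the transition state. The carbon that gives up H6 has a charge of -0.40 e on C6 at the reactant end of the path and a charge of -0.36 e on C6 at the transition state. The carbon that receives it has a charge of -0.07 e on C7 at the reactant end of the path and a charge of 0.00 e on C7 at the transition state.

How high is the climb to this saddle point, and where does the step end? The setting, unless another is named: electronic energy, ωB97M-V/def2-TZVP//B3LYP-D3(BJ)/def2-SVP, the gas phase, with a barrier measured from the reactant at its lowest located minimum. The climb comes out as a barrier of 15.2 kcal/mol above the reactant at its lowest located minimum, in electronic energy at ωB97M-V/def2-TZVP//B3LYP-D3(BJ)/def2-SVP in the gas phase. The step closes with a -27.8 kcal/mol reaction energy between the reactant and the product, each at its lowest located minimum, in electronic energy at ωB97M-V/def2-TZVP//B3LYP-D3(BJ)/def2-SVP in the gas phase.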